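`N#C[C@H]1[O:1][C@H:5]2C[C@@H:2]12`

Straight off the drawing: a cyano group sits on the ring carbon bonded to both O1 and C2, and H5 sits on C5, the carbon bonded to O1: `N#C[C@H]1[O:1][C@H:5]2C[C@@H:2]12>>N#C[C@H]1[O+:1]=[C-:5]C[CH2:2]1`. The bonds that change in this step: a carbon-hydrogen bond forms, a carbon-carbon bond breaks, a carbon-hydrogen bond breaks and a carbon-oxygen single bond becomes a double bond; the members of its class, steps that start from one molecule, drawn from two public data sets and recomputed here, share this pattern. In the steps of one class the same bonds change and the same ones share an atom; the members have at most 10 non-hydrogen atoms. The reactant is a neutral bicycle with no charges drawn. C2 and C5 are bonded to each other and are the two atoms shared by both rings. One ring has four atoms: O1, C5, C2 and the cyano-bearing carbon. The other has three: C5, C2 and a methylene carbon. C5 and C2 each carry one hydrogen. Now the changes, label by label. C5-C2, the bond shared by the two rings, breaks. C5-H5 breaks and C2-H5 forms, placing H5 on the other end of that broken bond. O1-C5 rises to a double bond. At the saddle point C2, C5 and H5 form a three-membered ring, and O1 lies outside it. The product has one ring, new and five-membered, closed through O1, C5, the old methylene carbon, C2 and the cyano-bearing carbon. C5 now bears no hydrogen and a formal negative charge, O1 bears a formal positive charge, and C2 bears two hydrogens. The two barriers are taken from the minimum at the reactant end of the path; one level serves throughout, B3LYP-D3(BJ)/def2-SVP, for geometries and harmonic frequencies too; free energies are for an ideal gas at 1 atm, 298.15 K; in this class one molecule passes through the saddle point. Zero-point energy, thermal enthalpy and entropy all change on the way up; the first two changes, and minus the temperature times the third, make the electronic barrier a free energy of activation. For this step the calculation gives 61.1 kcal/mol in electronic energy and 57.8 kcal/mol in free energy: its correction is -3.3 kcal/mol. 199 steps of the class are counted: their median correction is -4.2 kcal/mol, and four of five run from -6.1 kcal/mol to -3.2 kcal/mol; this step's correction lies inside that range. A margin of 1.9 kcal/mol around the electronic barrier less 4.2 kcal/mol took in at least four in five of these steps: keep it for a further step. 61.1 kcal/mol less 4.2 kcal/mol leaves 56.9 kcal/mol; computed: 57.8 kcal/mol; the gap, 0.9 kcal/mol, lies inside the margin.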